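The forecaster could see the drawn structures, the bonds that change, and the kind of calculation that was asked for; no energy, length or bond order was in view. The reactant is `C[NH:6][C:9](=[O:8])[C:1](=O)C(=O)O`, and the products are `[O+:8]#[C-:9]` and `C[NH:6][C:1](=O)C(=O)O`. In the reactant C9 is bonded to N6, to O8 and to C1, and C1 carries a further oxygen and the carboxylic acid group. In the products C9 and O8 make up a molecule of their own, and N6 is bonded to C1. Between the two drawings N6-C1 forms, C1-C9 breaks and N6-C9 breaks. The three reacting atoms N6, C9 and C1 form a ring of three atoms at the transition state.

The forecaster reasoned that C1 should accept the nitrogen lone pair well, since it thought this ketone carbon to be strongly electrophilic beside the acid group. It reasoned that N6 could use its lone pair to begin bonding to C1 while still attached to C9. An amino shift was thought to be easier than an alkyl or hydrogen shift on that account. Against this, the forecaster argued that the amide stabilisation of the reactant would be given up and that the three-centre geometry would be costly. Extrusions of this kind were expected to have high barriers, and the forecaster concluded that the two helping features should place this one toward the lower middle of the usual range. For the position of the transition state, the forecaster judged that the loss of a carbon-carbon bond should be roughly balanced by a new amide and the strong bond of carbon monoxide, and it concluded that the transition state would be central. For the geometry, the forecaster expected C1-C9 to be substantially stretched from its reactant value. It expected N6 to have closed in considerably on C1 while still partly attached to C9.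

The energies are electronic energies at B3LYP-D3/TZVP in the gas phase, each side as the set optimised it, each molecule on its own: the energies and the saddle point come from the RGD1 data set, which assigned the saddle point to this reaction with a trained classifier and reports no path followed from it at a DFT level. Ours are the bond orders (Wiberg, IAO basis) and the IAO charges, at B3LYP-D3(BJ)/def2-SVP on the set's geometries.

The geometry of the three-atom ring comes before the energies. For the new bond, the optimised saddle point has N6-C1 measuring 1.61 Å at the transition state. On this distance: the forecast of 1.75 Å for N6-C1 was 0.14 Å too long, which counts as a hit. The carbon-carbon bond of the ring appears with C1-C9 measuring 1.64 Å. The forecast of 2.00 Å for C1-C9 was 0.36 Å too long. The third side of the ring is N6-C9 measuring 1.76 Å.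

The bond orders describe the same picture in another currency. The calculation assigns an N6-C1 bond order of 0.69 and a C1-C9 bond order of 0.69. For the two bonds that C9 gives up, the bond order of N6-C9 at the transition state, 0.57, is smaller than that of C1-C9, 0.69. The bond to oxygen shows a C9-O8 bond order of 2.13 at the transition state. Expressed as shares of the change between reactant and products, N6-C1 has made 55% of its change in bond order, and N6-C9 has made 55% of its change in bond order. For the carbon-carbon bond, C1-C9 has made 21% of its change in bond order. N6-C1 is further along than C1-C9 at the transition state, and at the transition state, C1-C9 is less advanced than N6-C9. Over the whole ring, the three forming and breaking bonds have made 44% of their change in bond order on average at the transition state. As to where the saddle point lies between the two sides, the blind forecast that the transition state would be central holds: the saddle point is central.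

The energies remain. Between reactant and products the data set has a reaction energy that comes to -5.0 kcal/mol. The back reaction meets a reverse barrier above the separate products that comes to 63.7 kcal/mol. In the forward direction the computed result is a 58.7 kcal/mol barrier above the reactant. With regard to this height, the blind forecast of 58.0 kcal/mol for the barrier was 0.7 kcal/mol too low, which counts as a hit.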